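A: Start with the reactant, `C[N+:7](C)([O-:3])[CH2:2][C:4]#[C:8]c1ccc(C#N)cc1`. N7 carries a formal positive charge, two methyl groups and O3, which has a formal negative charge. The fourth group on N7 is the methylene C2. C2 is joined to the alkyne carbon C4, and the other alkyne carbon, C8, bears a benzene ring with a cyano group para to that link.

B: What does the reaction do with those atoms?

A: Drawn in full, the step is `C[N+:7](C)([O-:3])[CH2:2][C:4]#[C:8]c1ccc(C#N)cc1>>C[N:7](C)[O:3][C:8](c1ccc(C#N)cc1)=[C:4]=[CH2:2]`.

B: Reading the two sides, C8-O3 forms, C2-N7 breaks, C4-C8 drops from a triple to a double bond, and C4-C2 rises to a double bond. Neither N7 nor O3 carries a formal charge in the product, and O3 now joins N7 to C8.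

A: As drawn, from left to right, this step is a [2,3] shift of propargylamine N-oxides to O-allenyl hydroxylamines.

B: How high is the saddle point on the way there? And how does that height depend on the kind of energy and on the zero of the count?

A: What follows is electronic energy at ωB97M-V/def2-TZVP on geometries from B3LYP-D3(BJ)/def2-SVP in the gas phase wherever nothing else is named, with each barrier counted from the reactant at its lowest located minimum. On that footing the step has a barrier above the reactant at its lowest located minimum, in electronic energy at ωB97M-V/def2-TZVP//B3LYP-D3(BJ)/def2-SVP in the gas phase that comes to 20.0 kcal/mol.

B: Now add the zero-point energy.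

A: The step then has a barrier above the reactant at its lowest located minimum, in electronic energy with zero-point energy at ωB97M-V/def2-TZVP//B3LYP-D3(BJ)/def2-SVP in the gas phase that comes to 18.4 kcal/mol.

B: And the enthalpy?

A: Here the step shows a barrier above the reactant at its lowest located minimum, in enthalpy at ωB97M-V/def2-TZVP//B3LYP-D3(BJ)/def2-SVP in the gas phase that comes to 18.3 kcal/mol.

B: And the next kind along?

A: The calculation finds a barrier above the reactant at its lowest located minimum, in free energy (harmonic, 1 atm) at ωB97M-V/def2-TZVP//B3LYP-D3(BJ)/def2-SVP in the gas phase that comes to 18.2 kcal/mol. Beside that, the barrier, counted from the reactant at its lowest located minimum, falls by 1.8 kcal/mol when free energy (harmonic, 1 atm) takes the place of electronic energy at B3LYP-D3(BJ)/def2-SVP in the gas phase.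

B: What about the treatment of the low modes?

A: With that treatment the step has a barrier above the reactant at its lowest located minimum, in free energy (low modes after Grimme, 1 atm) at ωB97M-V/def2-TZVP//B3LYP-D3(BJ)/def2-SVP in the gas phase that comes to 18.3 kcal/mol.

B: Which reference state lies behind a free energy for dissolved species?

A: The standard state is the reference to which a free energy is referred, and for dissolved species it is a concentration of unit molarity. On that reference the step has a barrier above the reactant at its lowest located minimum, in free energy (harmonic, 1 M) at ωB97M-V/def2-TZVP//B3LYP-D3(BJ)/def2-SVP in the gas phase that comes to 18.2 kcal/mol. With the low-mode treatment added, the step shows a barrier above the reactant at its lowest located minimum, in free energy (low modes after Grimme, 1 M) at ωB97M-V/def2-TZVP//B3LYP-D3(BJ)/def2-SVP in the gas phase that comes to 18.3 kcal/mol.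

B: Those all count from one zero. Which other starting point is there for a single molecule?

A: The minimum at the reactant end of the path is a starting point of its own. From that zero the step has a barrier above the minimum at the reactant end of the path, in electronic energy at ωB97M-V/def2-TZVP//B3LYP-D3(BJ)/def2-SVP in the gas phase that comes to 18.3 kcal/mol.

B: And where does the step lead?

A: The step shows a reaction energy of -23.1 kcal/mol between the minima at the two ends of the path, in electronic energy at B3LYP-D3(BJ)/def2-SVP in the gas phase. The step has a reaction energy of -16.5 kcal/mol between the minima at the two ends of the path, in electronic energy at ωB97M-V/def2-TZVP//B3LYP-D3(BJ)/def2-SVP in the gas phase.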